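`Br/[CH:7]=[CH:9]/[CH:1]=[CH2:2].O=C1C[C:3](=[CH2:5])C(=O)O1`

Whichever way the two molecules meet, C2-C1, C9-C7 and C3-C5 each drop to a single bond, C1-C9 rises to a double bond, and two new bonds form between the ends of the diene and the two alkene carbons. No bond breaks outright. The diene is `Br/[CH:7]=[CH:9]/[CH:1]=[CH2:2]`, a chain of four carbons, C7, C9, C1 and C2, with bromine on C7 and an unsubstituted methylene end at C2. The partner is `O=C1C[C:3](=[CH2:5])C(=O)O1`, whose C3 belongs to a five-membered ring with two carbonyl groups and one ring oxygen, and whose C5 is a methylene end. Both molecules are unsymmetrical, so two pairings of ends are open. On the meta pairing, C2-C3 and C7-C5 are the new bonds, as in `Br/[CH:7]=[CH:9]/[CH:1]=[CH2:2].O=C1C[C:3](=[CH2:5])C(=O)O1>>O=C1C[C@:3]2(C(=O)O1)[CH2:2][CH:1]=[CH:9][C@H:7](Br)[CH2:5]2`. On the ortho pairing, C2-C5 and C7-C3 are the new bonds, as in `Br/[CH:7]=[CH:9]/[CH:1]=[CH2:2].O=C1C[C:3](=[CH2:5])C(=O)O1>>O=C1C[C@@:3]2(C(=O)O1)[C@H:7](Br)[CH:9]=[CH:1][CH2:2][CH2:5]2`. The names tell the place of bromine in the new ring: in the meta products one ring carbon, C5, stands between C7 and C3, while in the ortho products C7 and C3 are joined directly. Each pairing goes by two names, exo and endo, with the same bonds changing, and the products differ in the configuration at C7. That gives four products: `O=C1C[C@@]2(CC=C[C@H](Br)C2)C(=O)O1` on the exo meta path, `O=C1C[C@@]2(CCC=C[C@H]2Br)C(=O)O1` on the endo ortho path, `O=C1C[C@@]2(CC=C[C@@H](Br)C2)C(=O)O1` on the endo meta path and `O=C1C[C@@]2(CCC=C[C@@H]2Br)C(=O)O1` on the exo ortho path. At each transition state the reacting atoms form a ring of six atoms.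

For what comes next, the charges are IAO charges and the bond orders are of Wiberg's kind, in the IAO basis, at B3LYP-D3(BJ)/def2-SVP. Which new bond has come further along at each transition state, how high is each barrier, and does the pairing of ends or the exo and endo name separate the paths? The transition state is early in all four paths. C2-C3 stands at 28% of its change in bond order at the transition state of the exo meta path, and C7-C5 stands at 42% of its change in bond order. For the energies, what follows is electronic energy at ωB97M-V/def2-TZVP on geometries from B3LYP-D3(BJ)/def2-SVP in the gas phase wherever nothing else is named, with each barrier counted from the separated molecules. This path has a barrier of 17.2 kcal/mol in electronic energy above the separated molecules at ωB97M-V/def2-TZVP//B3LYP-D3(BJ)/def2-SVP in the gas phase on the exo meta path. Moving to the ortho pairing, C2-C5 stands at 48% of its change in bond order at the transition state of the endo ortho path, and C7-C3 stands at 21% of its change in bond order. The same path shows a barrier of 16.3 kcal/mol in electronic energy above the separated molecules at ωB97M-V/def2-TZVP//B3LYP-D3(BJ)/def2-SVP in the gas phase on the endo ortho path. Back on the meta pairing, with the endo name, C2-C3 stands at 27% of its change in bond order at the transition state of the endo meta path, and C7-C5 stands at 43% of its change in bond order. It comes to a barrier of 17.4 kcal/mol in electronic energy above the separated molecules at ωB97M-V/def2-TZVP//B3LYP-D3(BJ)/def2-SVP in the gas phase on the endo meta path. The remaining path is exo ortho: C2-C5 stands at 47% of its change in bond order at the transition state of the exo ortho path, and C7-C3 stands at 22% of its change in bond order. It has a barrier of 15.8 kcal/mol in electronic energy above the separated molecules at ωB97M-V/def2-TZVP//B3LYP-D3(BJ)/def2-SVP in the gas phase on the exo ortho path.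

How do the two ortho paths stand to each other? The barrier in electronic energy above the separated molecules at ωB97M-V/def2-TZVP//B3LYP-D3(BJ)/def2-SVP in the gas phase of the endo ortho path and that of the exo ortho path lie 0.5 kcal/mol apart, which counts as about the same. The exo ortho path and the endo ortho path lie too close to name a winner. And each name taken across the two pairings? Within the exo name, the barrier in electronic energy above the separated molecules at ωB97M-V/def2-TZVP//B3LYP-D3(BJ)/def2-SVP in the gas phase on the exo ortho path, 15.8 kcal/mol, is lower than that on the exo meta path, 17.2 kcal/mol. Within the endo name, the barrier in electronic energy above the separated molecules at ωB97M-V/def2-TZVP//B3LYP-D3(BJ)/def2-SVP in the gas phase on the endo ortho path, 16.3 kcal/mol, is lower than that on the endo meta path, 17.4 kcal/mol. Within the meta pairing, the barrier in electronic energy above the separated molecules at ωB97M-V/def2-TZVP//B3LYP-D3(BJ)/def2-SVP in the gas phase on the exo meta path, 17.2 kcal/mol, and that on the endo meta path, 17.4 kcal/mol, are about the same. Over all four paths the calculation shows a range of 1.6 kcal/mol between the lowest and the highest value of the barrier in electronic energy above the separated molecules at ωB97M-V/def2-TZVP//B3LYP-D3(BJ)/def2-SVP in the gas phase in the series.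

Where does the bond making stand at these saddle points? At the transition state of the exo ortho path, C2-C5 is further along than C7-C3, and at the transition state of the endo ortho path, C2-C5 is further along than C7-C3. On the meta pairing, C7-C5 is further along than C2-C3 at the transition state of the endo meta path. What charges do the carbons of the new bonds carry? C7, the carbon with bromine, carries a charge of -0.17 e on C7 at the transition state of the exo meta path and a charge of -0.20 e on C7 at the transition state of the endo ortho path. On the remaining two paths, C7 carries a charge of -0.17 e on C7 at the transition state of the endo meta path and a charge of -0.19 e on C7 at the transition state of the exo ortho path. C3 carries a charge of -0.07 e on C3 at the transition state of the exo meta path and a charge of -0.09 e on C3 at the transition state of the endo ortho path. The same carbon carries a charge of -0.08 e on C3 at the transition state of the endo meta path and a charge of -0.09 e on C3 at the transition state of the exo ortho path. How do the four products lie against the starting molecules? In rising order of the reaction energy in electronic energy between the separate, relaxed molecules of the two sides at ωB97M-V/def2-TZVP//B3LYP-D3(BJ)/def2-SVP in the gas phase: the exo meta path, -49.0 kcal/mol, and the exo ortho path, -48.8 kcal/mol, and the endo meta path, -48.0 kcal/mol, about the same; the endo ortho path, -46.7 kcal/mol.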